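`CC(C)/[CH:6]=[S+:3]/[O-:8].C[C:4](c1ccco1)=[CH2:1]>>CC(C)[C@H:6]1[S:3][O:8][CH2:1][C@:4]1(C)c1ccco1`

`CC(C)/[CH:6]=[S+:3]/[O-:8].C[C:4](C1CC1)=[CH2:1]>>CC(C)[C@@H:6]1[S:3][O:8][CH2:1][C@@:4]1(C)C1CC1`

The two reactions shown share their class: either one, taken from left to right as drawn, is a 1,3-dipolar cycloaddition of a sulfine (a thiocarbonyl oxide) to an alkene.

One group is changed from one reaction to the other: C4 carries a 2-furyl ring in the 2-furyl member and a cyclopropyl ring in the cyclopropyl member. The left-hand side of each reaction holds two separate molecules. One is the same sulfine in both members, with an isopropyl group and a hydrogen on C6, and with S3 bonded to C6 and O8; S3 bears a formal plus charge and O8 a formal minus charge. The other is an alkene with a bare methylene end at C1, and with C4 carrying a methyl group beside the changed group. The right-hand side holds one neutral molecule, a five-membered ring running C6, S3, O8, C1, C4 and back to C6. Two bonds are new there: C6-C4 and O8-C1. The C6-S3 double bond drops to a single bond, the C4-C1 double bond drops to a single bond, and the formal charges on S3 and O8 are gone. C6 and C4 are stereocentres on the right-hand side. On both sides the changed group sits directly on C4, an atom whose bonds change: an alkene carbon on the left, a ring carbon bonded to C6 on the right.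

A reaction energy is, for both members, the difference between the separate, relaxed molecules of the two sides, left-hand side subtracted from right-hand side; gas phase and electronic energy are common to the four reaction energies; reaction energies are ranked with their signs, the more negative being the lower, and not ranked at 1.0 kcal/mol or less apart; the four numbers rest on the structures optimised at B3LYP-D3(BJ)/def2-SVP.

The 2-furyl member has a reaction energy of -25.4 kcal/mol at B3LYP/def2-SVP, the cyclopropyl member one of -28.3 kcal/mol, so that the cyclopropyl member lies 2.9 kcal/mol lower.

The reaction energies at B3LYP-D3(BJ)/def2-SVP are -37.3 kcal/mol (the 2-furyl member) and -40.1 kcal/mol (the cyclopropyl member); the difference comes to 2.8 kcal/mol, and the lower value belongs to the cyclopropyl member.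

Subtracting the 2-furyl member's reaction energy from the cyclopropyl member's gives the energy of a formal exchange: the cyclopropyl member's reaction forwards, the 2-furyl member's backwards.

The 2-furyl member's reaction energy shifts by -11.9 kcal/mol between B3LYP/def2-SVP and B3LYP-D3(BJ)/def2-SVP; the cyclopropyl member's shifts by -11.8 kcal/mol; the difference between the two changes by 0.1 kcal/mol, from -2.9 kcal/mol to -2.8 kcal/mol.

The count for this class covers 480 pairs built from 376 reactions: signs aside, the median is 9.4 kcal/mol for a reaction energy's shift and 0.5 kcal/mol for a difference's change, and 1.2 kcal/mol bounds the change in eight pairs out of ten; for the 372 pairs that can be ranked at B3LYP/def2-SVP, the ranking at B3LYP-D3(BJ)/def2-SVP is the same in 347, reversed in none and too close to call in 25; this pair is part of that count.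

If a further pair from the class is to be judged, the difference at B3LYP-D3(BJ)/def2-SVP can be put equal to the one at B3LYP/def2-SVP, a rule that is off by 1.2 kcal/mol or less eight times out of ten; the lower member stays the lower in 347 of 372 pairs that can be ranked; the 0.5 kcal/mol of a difference compares with 9.4 kcal/mol for a reaction energy on its own: at least double; the counts compare one setting with the other and give no verdict on either level.

Held against that rule, this pair's difference changes by 0.1 kcal/mol, within the rule's 1.2 kcal/mol; and the cyclopropyl member keeps the lower reaction energy from B3LYP/def2-SVP to B3LYP-D3(BJ)/def2-SVP.

How often such an estimate holds was counted on some computed cases of the class; for further cases it may hold less often.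

A basis as small as def2-SVP describes oxidised sulfur poorly. The reaction energies are better taken from ωB97M-V/def2-TZVP, which on the same geometries gives -30.1 kcal/mol for the 2-furyl member and -32.1 kcal/mol for the cyclopropyl member.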